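`C[S@:5](=[O:4])[CH2:3][CH2:1]c1cccc(F)c1>>C[S:5][OH:4].Fc1cccc([CH:1]=[CH2:3])c1`

`C[S@@:5](=[O:4])[CH2:3][CH2:1]C=O>>C[S:5][OH:4].O=C[CH:1]=[CH2:3]`

Taken from left to right as drawn, each of the two reactions is a sulfoxide syn elimination.

Both reactions begin with one molecule and end with two, and the sulfur part is identical in each. On the left-hand side, S5 carries a methyl group and O4, with the sulfur-oxygen bond drawn double. S5 is also joined to the methylene carbon C3, C3 is joined to C1, and C1 carries H1. On the right-hand side, one molecule has the methyl group on S5, a single bond from S5 to O4, and the former H1 on O4. The other molecule is an alkene made of C1 and C3 with the remaining group on C1. H1-O4 is a new bond; H1-C1 breaks, C3-S5 breaks, and C1-C3 rises to a double bond.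

The one group that changes stands on C1. In the 3-fluorophenyl member it is a benzene ring with fluorine meta to C1, and in the formyl member it is an aldehyde group bonded through its carbon. On the left-hand side, this group sits directly on C1, the atom that holds H1, and one carbon, C3, stands between C1 and S5. On the right-hand side, it sits on C1 at one end of the alkene, with C3 as the bare methylene end.

One definition serves both members: right-hand side less left-hand side, taken between the separate, relaxed molecules of the two sides; a difference of 1.0 kcal/mol or less is too close to call; above that, the lower reaction energy is the more negative or less positive one; reactants and products keep their gas-phase structures, and the solvent model is applied to these in a single-point calculation; neither the kind of energy nor the level changes: each number is an electronic reaction energy at B3LYP-D3(BJ)/def2-SVP.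

In the gas phase the 3-fluorophenyl member shows a reaction energy of 10.8 kcal/mol, the formyl member one of 11.4 kcal/mol: a difference of 0.6 kcal/mol, too close to call.

The reaction energies in a conductor-like polarizable continuum model of acetonitrile are 12.0 kcal/mol (the 3-fluorophenyl member) and 10.9 kcal/mol (the formyl member); the difference comes to 1.1 kcal/mol, and the lower value belongs to the formyl member.

Subtracting the 3-fluorophenyl member's reaction energy from the formyl member's gives the energy of a formal exchange: the formyl member's reaction forwards, the 3-fluorophenyl member's backwards.

On going from the gas phase to the conductor-like model of acetonitrile the reaction energy of the 3-fluorophenyl member shifts by +1.2 kcal/mol, the one of the formyl member by -0.5 kcal/mol; with its sign, the difference is +0.6 kcal/mol before and -1.1 kcal/mol after the change, 1.7 kcal/mol apart.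

From 76 reactions of this class 80 pairs were formed and counted: 0.9 kcal/mol is the median size of a difference's change, 0.8 kcal/mol that of a reaction energy's shift; in eight pairs out of ten the change is 1.9 kcal/mol or less; ranking is possible in the gas phase for 46 pairs: in the conductor-like model of acetonitrile the ranking comes out the same in 37, opposite in none, too close to call in 9; the pairs counted for the class include this pair.

For one more pair from the class, estimate the difference in the conductor-like model of acetonitrile by the one in the gas phase; eight times out of ten the two lie within 1.9 kcal/mol; the ranking is kept in 37 of 46 ranked pairs; for a single reaction energy the median shift, 0.8 kcal/mol, is not above the 0.9 kcal/mol by which a difference changes; whether the continuum model is right in itself, these counts do not say.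

For this pair the rule is off by 1.7 kcal/mol, a miss within the 1.9 kcal/mol that covers eight pairs in ten; in the gas phase no lower member can be named, while in the conductor-like model of acetonitrile the formyl member lies lower.

How often such an estimate holds was counted on some computed cases of the class; for further cases it may hold less often.

B3LYP-D3(BJ)/def2-SVP puts the gas-phase reaction energies too low: on the same geometries ωB97M-V/def2-TZVP gives +18.0 kcal/mol for the 3-fluorophenyl member and +17.4 kcal/mol for the formyl member.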